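`[CH:6]#[N+:2][NH-:8].O=[N+]([O-])[C:3]1=[CH:4]CCC1`

Two bonds have to be made here, C6-C4 and N8-C3, and the step as drawn is `[CH:6]#[N+:2][NH-:8].O=[N+]([O-])[C:3]1=[CH:4]CCC1>>O=[N+]([O-])[C@:3]12CCC[C@H:4]1[CH:6]=[N:2][NH:8]2`. The step drawn here, read from left to right, is a 1,3-dipolar cycloaddition of a nitrile imine to an alkene. In the smaller partner, C6 carries one hydrogen and is triple-bonded to N2, which bears the formal plus charge; N2 is joined to N8, which carries a hydrogen and the formal minus charge. In the other partner, C3 bears the nitro group and is double-bonded to C4, and both atoms sit in a five-membered carbon ring. Nothing is drawn as cut outright, but C4-C3 drops to a single bond, and C6-N2, triple on the left, is drawn double on the right. C6 and N8 are the two ends of a three-atom chain, and each picks up a ring carbon, so a new ring closes through C3, C4, C6, N2 and N8. The product has two five-membered rings sharing C4-C3, with the nitro group and N8 both on C3.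

What I want from the calculation, as someone who makes such rings, is plain: how high the climb is, where its top lies, and in what order the two new bonds are made.

For the energies below, what follows is electronic energy at B3LYP-D3(BJ)/def2-SVP in the gas phase, with each barrier counted from the complex of the two partners, wherever nothing else is named. For the bonds, by bond order is meant the Wiberg bond order in the IAO basis, by charge the IAO charge. Look at the gaps from C6 to C4 and from N8 to C3: 24% into the stretch of the path in which the bonds change, the electronic energy at B3LYP-D3(BJ)/def2-SVP in the gas phase stands at 6.9 kcal/mol above the complex of the two partners; C6-C4 is 2.29 Å long (bond order 0.25), N8-C3 is 2.54 Å long (0.14).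

Where does the transition state lie? The transition state comes at 27% of the stretch of the path in which the bonds change. How high is that saddle point? For it the calculation finds a barrier of 7.0 kcal/mol above the complex of the two partners, in electronic energy at B3LYP-D3(BJ)/def2-SVP in the gas phase. A second level gives a barrier of 8.3 kcal/mol above the complex of the two partners, in electronic energy at ωB97M-V/def2-TZVP//B3LYP-D3(BJ)/def2-SVP in the gas phase.

How far have C6-C4 and N8-C3 come at the transition state? The two forming bonds have made 22% of their change in bond order at the transition state, on average: by that measure (under 40% early, over 60% late) it is early; where it lies on the way, in per cent of the stretch, is another measure. The path runs in one stage. Do C6-C4 and N8-C3 change together or one after the other? Along the path C6-C4 changes before N8-C3. C6-C4 has made half of its change by 40% of the stretch of the path in which the bonds change, and N8-C3 has made half of its change by 60% of that stretch.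

Now C6 and C4, and N8 and C3, once more: 74% into the stretch of the path in which the bonds change, the electronic energy at B3LYP-D3(BJ)/def2-SVP in the gas phase stands at 27.9 kcal/mol below the complex of the two partners; C6-C4 is 1.58 Å long (bond order 0.94), N8-C3 is 2.00 Å long (0.67). From the point at 74% of that stretch the energy has 32.2 kcal/mol yet to fall to the minimum at the product end of the path. The calculation gives a -60.1 kcal/mol reaction energy between the minima at the two ends of the path, in electronic energy at B3LYP-D3(BJ)/def2-SVP in the gas phase.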